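At the reactant end of the path, before any bond has started to change, all the heavy atoms of the step still belong to a single bicycle, and the reaction as drawn is `COC(=O)[C:9]1=[C:7](c2cc(F)cc(F)c2)[C@H:6]2O[C@@H:4]1[CH:2]=[CH:8]2>>COC(=O)[C:9]#[C:7]c1cc(F)cc(F)c1.o1[cH:6][cH:8][cH:2][cH:4]1`. As drawn, from left to right, this step is a retro-Diels-Alder loss of an alkyne from a 7-oxanorbornadiene to a furan.

The reactant, `COC(=O)[C:9]1=[C:7](c2cc(F)cc(F)c2)[C@H:6]2O[C@@H:4]1[CH:2]=[CH:8]2`, is built on a six-membered carbocycle of C4, C9, C7, C6, C8 and C2, and a single oxygen atom bridges C4 and C6. That bridge divides the skeleton into two five-membered rings that share the oxygen and the two bridgehead carbons: one ring runs through C9 and C7, the other through C2 and C8. The reactant has two carbon-carbon double bonds, C9-C7 and C8-C2. Each bridgehead carries one hydrogen and the bridging oxygen, and each is joined to one carbon of each double bond: C4 to C9 and C2, C6 to C7 and C8. These two bridgeheads are also the stereocentres of the reactant as drawn.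

The substituents all stand on one of the two double bonds. C9 carries a methyl ester group, attached through its carbonyl carbon, and C7 carries a phenyl ring with fluorine atoms at both meta positions. C2 and C8 each carry one hydrogen and no other group.

Two bonds break in this step, C6-C7 and C4-C9, and each runs from a bridgehead to a substituted carbon. C9 and C7 leave as the alkyne `COC(=O)[C:9]#[C:7]c1cc(F)cc(F)c1`. C9-C7 rises to a triple bond, and the ester group stays on C9 and the difluorophenyl ring on C7. The other five ring atoms, the oxygen with C6, C8, C2 and C4, stay joined and make up the furan `o1[cH:6][cH:8][cH:2][cH:4]1`. C6-C8 rises to a double bond, C2-C4 rises to a double bond, and C8-C2 drops to a single bond. The bridging oxygen becomes the ring oxygen of the furan, and its two bonds to carbon remain in place. C6 and C4 become the furan carbons next to that oxygen, each with its hydrogen, and neither is a stereocentre any longer. The six bonds of the carbocycle are exactly the bonds that change, and one neutral molecule gives two neutral molecules.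

At B3LYP-D3(BJ)/def2-SVP in the gas phase: electronic energies, counted from the minimum at the reactant end of the path; a bond's progress is the share made of its change in Wiberg bond order between the path's two ends. The barrier comes to 34.6 kcal/mol, the reaction energy to +9.7 kcal/mol. The saddle point has C6-C7 at 2.50 Å (bond order 0.24) and C4-C9 at 1.90 Å (bond order 0.51). At the saddle point the two breaking bonds have come 61% of their way on the mean; its class, 90 steps computed alike, has a median of 60%, with eight of ten from 59% to 62%: this step lies at the upper edge of that span. Cut in two at their median reaction energy, +11.2 kcal/mol, these steps part so: the less uphill half has its saddle points at a median of 60%, the other half at 61%: in this class the two halves do not part clearly; this step is of the less uphill half. Beside two other classes computed alike, from the most downhill on, each with its median reaction energy and the median of how far the bonds have come at its saddle points: 405 steps of the kind a 1,3-dipolar cycloaddition of a sulfine (a thiocarbonyl oxide) to an alkyne: -57.5 kcal/mol, 30%; 142 steps of the kind a loss of carbon dioxide from a beta-lactone ([2+2] cycloreversion to an alkene): -14.7 kcal/mol, 59%; this step's own class, 90 steps: +11.2 kcal/mol, 60%. At the more reliable ωB97M-V/def2-TZVP the median reaction energy for the 1,3-dipolar cycloaddition of a sulfine to an alkyne would be about -50 kcal/mol in place of -57.5 kcal/mol.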